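The question: which bonds are made and which change in `Cl[C:8]#[N+:9][O-:5].C/[CH:6]=[N:1]/C>>C[C@@H:6]1[O:5][N:9]=[C:8](Cl)[N:1]1C`, and what does the barrier of this step say about a next step of its class?

As drawn, from left to right, this step is a 1,3-dipolar cycloaddition of a nitrile oxide to an imine.

Two bonds have to be made, C8-N1 and O5-C6, and none has to be broken outright: C8-N9 drops to a double bond, and N1-C6 drops to a single bond. O5-N9 is drawn as a single bond on both sides of the arrow.

The nitrile oxide is an unbranched chain of four atoms: a chlorine on C8, C8 triply bonded to N9, and N9 bonded to O5. N9 carries a formal positive charge and O5 a formal negative charge. The chlorine is the one substituent on this chain. The imine has its double bond between C6 and N1. C6 bears a methyl group and a hydrogen, N1 bears a methyl group, and the two methyl groups stand trans across the double bond as drawn. The chlorine, the methyl groups and the hydrogen take no part in the bond changes.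

The two ends of the chain from C8 to O5 meet the two ends of the imine double bond: C8 joins N1, and O5 joins C6. At the saddle point the reacting atoms C8, N9, O5, C6 and N1 form a ring of five atoms.

The product is a neutral five-membered ring with no formal charges. C8 now bears the chlorine, N1 and a double bond to N9, O5 links N9 to C6, and C6 is a stereocentre with its configuration as drawn.

Barriers from the separated molecules, in electronic energy, in the gas phase, on geometries optimised at B3LYP-D3(BJ)/def2-SVP. -6.4 kcal/mol: by so much this step's barrier moves from B3LYP/def2-SVP, 9.3 kcal/mol, to B3LYP-D3(BJ)/def2-SVP, 2.9 kcal/mol. That move has a median of -7.6 kcal/mol in its class (50 steps computed alike) and runs from -9.2 kcal/mol to -5.6 kcal/mol in eight of ten: this step lies inside that span. In eight of ten or more of these steps the class's median, added to the barrier at B3LYP/def2-SVP, gave the barrier at B3LYP-D3(BJ)/def2-SVP to within 2.0 kcal/mol: on a next step of the class computed alike allow for that much. For this step too the sum came within the allowance: 1.7 kcal/mol, 1.2 kcal/mol from its barrier at B3LYP-D3(BJ)/def2-SVP; taken as it is, the barrier at B3LYP/def2-SVP misses that at B3LYP-D3(BJ)/def2-SVP by 6.4 kcal/mol; this step is itself among the 50 steps counted.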